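`COC/[CH:9]=[S+:1]/[O-:5].CC(=O)[C:7]#[CH:6]`

Five atoms make up the ring in which the bonds change: C9, S1 and O5 from one molecule, C6 and C7 from the other. The reaction as a whole is `COC/[CH:9]=[S+:1]/[O-:5].CC(=O)[C:7]#[CH:6]>>COC[C@H:9]1[S:1][O:5][C:7](C(C)=O)=[CH:6]1`. The three-atom unit belongs to `COC/[CH:9]=[S+:1]/[O-:5]`. In this molecule, C9 carries one hydrogen and a methoxymethyl group and is doubly bonded to S1. S1 carries O5 and a formal positive charge, while O5 is a terminal oxygen with a formal negative charge. As drawn, the methoxymethyl group stands trans to O5 across the double bond, and the hydrogen on C9 stands cis to it. The two-atom unit belongs to `CC(=O)[C:7]#[CH:6]`, a methyl ketone with a triple bond between C7 and C6. C7 carries the acetyl group, whose carbonyl carbon is bonded directly to it, and C6 is the terminal carbon with one hydrogen.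

Two bonds form: C9-C6 joins the carbon end of the three-atom unit to the hydrogen-bearing carbon of the triple bond, and O5-C7 joins its oxygen end to the acetyl-bearing carbon. In the same step, C9-S1 drops to a single bond and C6-C7 drops from a triple to a double bond. The product, `COC[C@H:9]1[S:1][O:5][C:7](C(C)=O)=[CH:6]1`, is a neutral five-membered ring that runs S1, O5, C7, C6, C9 and back to S1, with no formal charges. The acetyl group ends up on C7, the ring carbon bonded to oxygen, and C6 keeps its hydrogen as the other carbon of the ring double bond. The methoxymethyl group and the hydrogen stay on C9, now a stereocentre drawn with one configuration and bonded to S1 and C6. S1 has O5 and C9 as its ring neighbours and carries no group outside the ring.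

As drawn, this reaction is a 1,3-dipolar cycloaddition of a sulfine (a thiocarbonyl oxide) to an alkyne; a card of that class is counted over 44 such reactions that we have computed ourselves, each with a path that joins its two ends; all of them are computed here along the path that bonds the substituted carbon of the alkyne to the oxygen end of the dipole, and vary in the group trans to the oxygen on the thiocarbonyl S-oxide's hydrogen-bearing carbon and in the group on the triple bond. Energies are electronic energies at ωB97M-V/def2-TZVP//B3LYP-D3(BJ)/def2-SVP in the gas phase; a barrier counts from the separated molecules. The card's barriers have a median of 17.9 kcal/mol; eight of ten lie between 15.9 kcal/mol and 20.4 kcal/mol. Tried on its own members, each left out in turn, the median of the others misses the calculated barrier by 1.3 kcal/mol on the mean; 75% of these estimates lie within two kcal/mol. The card's estimate for this reaction, made without it, comes to 18.0 kcal/mol. Calculated, the barrier is 17.3 kcal/mol. That lies inside the span of the card's middle eight tenths. The estimate is 0.7 kcal/mol too high; this miss is smaller than the card's mean error, 1.3 kcal/mol. At the saddle point, for C9-C6 eight of ten of the card's reactions have 2.06 Å to 2.24 Å, the card estimates 2.10 Å, and the calculation gives 2.07 Å; for O5-C7 eight of ten of the card's reactions have 2.13 Å to 2.42 Å, the card estimates 2.35 Å, and the calculation gives 2.41 Å. Judged by how far the bond changes have come, the transition state is early.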